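A bromine on the diene and a cyclobutyl group on the aldehyde carbon sit right at the reacting atoms: `Br[C:3]([CH:7]=[CH2:5])=[CH2:2].C1CC([CH:1]=[O:8])C1>>Br[C:3]1=[CH:7][CH2:5][O:8][C@H:1](C2CCC2)[CH2:2]1`. C3 carries the bromine and is bonded to the methylene end C2 and to C7, and C7 is joined to the other methylene end, C5. The aldehyde carbon C1 carries the cyclobutyl group and a double bond to O8. Two bonds form, C2-C1 and C5-O8, and a six-membered ring closes with the bromine still on C3. C3-C7 rises to a double bond, and C2-C3, C7-C5 and C1-O8 drop to a single bond.

The step drawn here, read from left to right, is a hetero-Diels-Alder reaction of a diene with a heterodienophile.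

The forecaster reasoned that the aldehyde is plain and carries no acid activation. It thought that the bromine on C3 should give only weak help. The forecaster judged that neither partner is tuned to speed the step. It assumed that an uncatalysed carbonyl partner should face a barrier above that of an all-carbon case. The forecaster reasoned that three pi bonds are traded for two new single bonds and a new carbon-carbon pi bond. It thought the carbonyl pi bond stronger than an alkene pi bond, and it expected a driving force smaller than in an all-carbon case. It still expected the cyclic ether to lie downhill.

So how high is the climb? For the numbers, here the level is ωB97M-V/def2-TZVP//B3LYP-D3(BJ)/def2-SVP in the gas phase, energies are told in electronic energy and a barrier is measured from the separated molecules, save where something else is named. In the calculation the exo transition state, a ring of six reacting atoms, sits at a 25.1 kcal/mol barrier at ωB97M-V/def2-TZVP//B3LYP-D3(BJ)/def2-SVP in the gas phase, in electronic energy, above the separated molecules. On the height of that climb, the blind forecast of 27.0 kcal/mol for the barrier in electronic energy above the separated molecules at ωB97M-V/def2-TZVP//B3LYP-D3(BJ)/def2-SVP in the gas phase lies 1.9 kcal/mol over the calculated value and counts as a hit.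

A practical chemist will want to know how much that figure depends on the method chosen. Keeping the same structures, on the geometries optimised at B3LYP-D3(BJ)/def2-SVP, the saddle point's and those of the minima on both sides, the barrier in electronic energy above the separated molecules in the gas phase comes to 20.0 kcal/mol at B3LYP-D3(BJ)/def2-SVP, 19.1 kcal/mol at B3LYP-D3(BJ)/6-31G(d), 23.4 kcal/mol at B3LYP-D3(BJ)/def2-TZVP, 21.9 kcal/mol at M06-2X/6-31G(d) and 25.1 kcal/mol at ωB97M-V/def2-TZVP. Each of the other levels can now be set against the one that made the geometries. From B3LYP-D3(BJ)/def2-SVP to B3LYP-D3(BJ)/6-31G(d)//B3LYP-D3(BJ)/def2-SVP the barrier, counted from the separated molecules, moves by 0.9 kcal/mol: the two values count as about the same; both barriers are in electronic energy in the gas phase. Next, from B3LYP-D3(BJ)/def2-SVP to B3LYP-D3(BJ)/def2-TZVP//B3LYP-D3(BJ)/def2-SVP the barrier, counted from the separated molecules, rises by 3.4 kcal/mol; both barriers are in electronic energy in the gas phase. Then, from B3LYP-D3(BJ)/def2-SVP to M06-2X/6-31G(d)//B3LYP-D3(BJ)/def2-SVP the barrier, counted from the separated molecules, rises by 1.9 kcal/mol; both barriers are in electronic energy in the gas phase.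

That leaves the question of where the step ends up once the ring has closed. The step has a -26.0 kcal/mol reaction energy at ωB97M-V/def2-TZVP//B3LYP-D3(BJ)/def2-SVP in the gas phase, in electronic energy, between the minima at the two ends of the path. It has a -23.8 kcal/mol reaction energy at B3LYP-D3(BJ)/def2-SVP in the gas phase, in electronic energy, between the minima at the two ends of the path. It also has a -29.7 kcal/mol reaction energy at ωB97M-V/def2-TZVP//B3LYP-D3(BJ)/def2-SVP in the gas phase, in electronic energy, between the separate, relaxed molecules of the two sides. The blind forecast of -21.0 kcal/mol for the reaction energy in electronic energy between the separate, relaxed molecules of the two sides at ωB97M-V/def2-TZVP//B3LYP-D3(BJ)/def2-SVP in the gas phase lies 8.7 kcal/mol over the calculated value.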